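`CO[C:9](C)=[C:3]=O.FC(F)[CH:4]=[O:5]>>CO[C@@:9]1(C)[C:3](=O)[O:5][C@@H:4]1C(F)F`

`CC[C:9](C)=[C:3]=O.FC(F)[CH:4]=[O:5]>>CC[C@@:9]1(C)[C:3](=O)[O:5][C@@H:4]1C(F)F`

The two reactions shown share their class: either one, taken from left to right as drawn, is a [2+2] cycloaddition of a ketene with a carbonyl compound to a beta-lactone.

The methoxy member and the ethyl member start from the same aldehyde on the left-hand side, difluoroacetaldehyde, with C4 as its carbonyl carbon and O5 as its carbonyl oxygen. Next to it in each case stands a ketene with a methyl group on C9, and C9 is double-bonded to C3, which carries the ketene oxygen. The right-hand side of each reaction is one molecule, a beta-lactone with a four-membered ring. Reading round that ring gives C9, C3, O5 and C4. Two bonds are new on the right: C9-C4 forms and C3-O5 forms. No bond is gone altogether: C9-C3 drops to a single bond, and C4-O5 drops to a single bond. The one group that differs is the second substituent on C9, a methoxy group in the methoxy member, attached through its oxygen, and an ethyl group in the ethyl member, attached through carbon. On the left-hand side this group sits on the ketene end C9. On the right-hand side it sits on the same atom, now a ring carbon joined to C3 and C4. In both places it stands directly on an atom whose bonds change.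

The same structures, those optimised at B3LYP-D3(BJ)/def2-SVP, are used at both levels; one definition serves both members: right-hand side less left-hand side, taken between the separate, relaxed molecules of the two sides; what is compared throughout is the electronic reaction energy in the gas phase; which member has the lower, that is the more negative, reaction energy is said only for differences above 1.0 kcal/mol.

For the reaction energy at B3LYP-D3(BJ)/def2-SVP the calculation returns -46.7 kcal/mol for the methoxy member and -40.4 kcal/mol for the ethyl member; the two differ by 6.3 kcal/mol, with the methoxy member the lower.

At B3LYP-D3(BJ)/def2-TZVP, -39.5 kcal/mol is computed as the reaction energy of the methoxy member, -32.9 kcal/mol as that of the ethyl member; the difference comes to 6.6 kcal/mol, and the lower value belongs to the methoxy member.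

The difference, the ethyl member's reaction energy less the methoxy member's, is itself a reaction energy: that of a formal exchange, the ethyl member's reaction run forwards and the methoxy member's run backwards.

The step from B3LYP-D3(BJ)/def2-SVP to B3LYP-D3(BJ)/def2-TZVP changes the reaction energy of the methoxy member by +7.2 kcal/mol and that of the ethyl member by +7.5 kcal/mol; with its sign, the difference is +6.3 kcal/mol before and +6.6 kcal/mol after the change, 0.3 kcal/mol apart.

From 357 reactions of this class 461 pairs were formed and counted: a reaction energy shifts by 6.2 kcal/mol in the median, a difference by 0.4 kcal/mol (sizes only); eight in ten differences change by 1.1 kcal/mol at most; ranking is possible at B3LYP-D3(BJ)/def2-SVP for 393 pairs: at B3LYP-D3(BJ)/def2-TZVP the ranking comes out the same in 382, opposite in none, too close to call in 11; this pair was itself counted.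

If the pair is a new one of this class, take the difference at B3LYP-D3(BJ)/def2-TZVP to be its value at B3LYP-D3(BJ)/def2-SVP: within 1.1 kcal/mol of that value eight times out of ten; in 382 of the 393 ranked pairs the lower member stays the same; single reaction energies are shifted at least twice as much, 6.2 kcal/mol against 0.4 kcal/mol in the median; the accuracy of either level is not what these counts test.

This pair's own difference changes by 0.3 kcal/mol between the two settings, within the rule's 1.1 kcal/mol; at B3LYP-D3(BJ)/def2-SVP as at B3LYP-D3(BJ)/def2-TZVP, the lower reaction energy belongs to the methoxy member.

How often such an estimate holds was counted on some computed cases of the class; for further cases it may hold less often.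

The reaction energies are better taken from ωB97M-V/def2-TZVP, which on the same geometries gives -47.6 kcal/mol for the methoxy member and -40.9 kcal/mol for the ethyl member.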